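In the labelled reaction `C=C/[CH:7]=[CH:1]\[CH:2]=[CH:9]/[CH2:6]c1ccoc1>>C=C[CH2:7]/[CH:1]=[CH:2]\[CH:9]=[CH:6]\c1ccoc1`, C6 carries the 3-furyl group and the hydrogen H6, and C7, the atom that receives H6, carries a vinyl group. The companion reaction `C=C/[CH:7]=[CH:1]\[CH:2]=[CH:9]/[CH2:6]C(OC)OC>>C=C[CH2:7]/[CH:1]=[CH:2]\[CH:9]=[CH:6]\C(OC)OC` has the same labels, and the one group that differs is the dimethoxymethyl group on C6. The varied group therefore stands directly on the atom that loses a bond. The 3-furyl group is a ring of five atoms attached through carbon, and the dimethoxymethyl group is attached through a saturated carbon bearing two methoxy groups. As drawn, H6-C6 breaks and H6-C7 forms, while C6-C9 and C2-C1 rise to double bonds and C9-C2 and C1-C7 drop to single bonds.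

The forecaster pictured the electron density at the transition state spread over the five carbons, and it reasoned that a group on C6 able to share that spread would lower the barrier. The forecaster expected the pi system of the 3-furyl ring to overlap with the orbital developing at C6. The dimethoxymethyl group was thought to offer no pi system, and its oxygen atoms were expected to destabilise slightly a carbon losing hydrogen. The forecaster concluded that the 3-furyl member would have the lower barrier, and it guessed the size of the gap between the two.

Here the level is ωB97M-V/def2-TZVP//B3LYP-D3(BJ)/def2-SVP in the gas phase, energies are told in electronic energy and a barrier is measured from the reactant at its lowest located minimum, save where something else is named. On the order of the two barriers, the blind forecast that the 3-furyl member would have the lower barrier holds: the barrier in electronic energy above the reactant at its lowest located minimum at ωB97M-V/def2-TZVP//B3LYP-D3(BJ)/def2-SVP in the gas phase for the 3-furyl member, 39.6 kcal/mol, is lower than that for the dimethoxymethyl member, 41.5 kcal/mol. The blind forecast of 3.0 kcal/mol for the gap by which the 3-furyl member would lie below the other, both barriers taken in electronic energy above the reactant at its lowest located minimum at ωB97M-V/def2-TZVP//B3LYP-D3(BJ)/def2-SVP in the gas phase, came out 1.1 kcal/mol too large, which counts as a hit. From one member to the other, the barrier in electronic energy above the reactant at its lowest located minimum at ωB97M-V/def2-TZVP//B3LYP-D3(BJ)/def2-SVP in the gas phase of the dimethoxymethyl member lies 1.9 kcal/mol above that of the 3-furyl member.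

The charges are IAO charges and the bond orders are of Wiberg's kind, in the IAO basis, at B3LYP-D3(BJ)/def2-SVP. The carbon C6 bears the varied group, and H6-C6 is the bond to ask about next, then H6-C7. H6-C6 and H6-C7 are about equally far along at the transition state of the dimethoxymethyl member. As to the place of the saddle point on the path, the transition state is central in both members. Set side by side, the two members are about the same in the mean share of their change in bond order that the two forming and breaking bonds have made, the charge on H6, the charge on C6, the charge on C7 and the synchronicity, all at the transition state.

The step ends at `C=C[CH2:7]/[CH:1]=[CH:2]\[CH:9]=[CH:6]\c1ccoc1` and `C=C[CH2:7]/[CH:1]=[CH:2]\[CH:9]=[CH:6]\C(OC)OC`, where the varied group stands on the new double bond C9-C6, and the reaction energy in electronic energy between the reactant and the product, each at its lowest located minimum at ωB97M-V/def2-TZVP//B3LYP-D3(BJ)/def2-SVP in the gas phase for the 3-furyl member, -0.3 kcal/mol, is lower than that for the dimethoxymethyl member, 3.4 kcal/mol. The two barriers can also be read from the geometry calculation, where the barrier in electronic energy above the reactant at its lowest located minimum at B3LYP-D3(BJ)/def2-SVP in the gas phase for the dimethoxymethyl member, 39.3 kcal/mol, is higher than that for the 3-furyl member, 36.4 kcal/mol.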